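`COc1ccccc1[C:8]1=[C:1](C)[CH2:7][C:5](=[O:9])[CH2:2]1`

The reactant is a five-membered cyclic ketone. Its carbonyl carbon C5 carries O9 and stands between two methylene carbons, C2 and C7. C2 is bonded to C8, which bears an ortho-methoxyphenyl group, and C7 is bonded to C1, which bears a methyl group. C8 and C1 are joined by the ring's double bond. The step as drawn is `COc1ccccc1[C:8]1=[C:1](C)[CH2:7][C:5](=[O:9])[CH2:2]1>>COc1ccccc1[C:8]([C:1](C)=[CH2:7])=[CH2:2].[C-:5]#[O+:9]`. As drawn, from left to right, this step is a cheletropic loss of carbon monoxide from a cyclic ketone to a diene. C7-C5 and C2-C5 break, and C5 leaves with O9 as carbon monoxide. C1-C8 drops to a single bond, while C7-C1 and C8-C2 each rise to a double bond and C5-O9 rises to a triple bond.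

The forecaster reasoned that six electrons would move in a cycle. It concluded that the path should run in one stage through a single transition state. The forecaster argued that the reaction energy should be near thermoneutral, and that the transition state should therefore be central. The forecaster judged the step costly because two carbon-carbon single bonds would break; it reasoned that the gain from the new pi bonds and the stronger carbon-oxygen bond would arrive only late. The forecaster expected the aryl group on C8 and the methyl group on C1 to lower the barrier slightly through conjugation. Loosening C7-C5 first would leave the aryl group at a terminal position of a partial allylic system; the forecaster reasoned that this position would be better stabilised, and that C7-C5 would run slightly ahead of C2-C5.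

Bond orders are Wiberg bond orders in the IAO basis. Unless something else is named, an energy here is an electronic energy at B3LYP-D3(BJ)/def2-SVP in the gas phase, and a barrier is counted from the minimum at the reactant end of the path. Take C5 and its neighbours C2 and C7: 3% into the stretch of the path in which the bonds change, the electronic energy at B3LYP-D3(BJ)/def2-SVP in the gas phase stands at 20.7 kcal/mol above the minimum at the reactant end of the path; C7-C5 is 1.63 Å long (bond order 0.89), C2-C5 is 1.58 Å long (0.92).

How high is the climb? The calculation gives a barrier of 55.5 kcal/mol in electronic energy above the minimum at the reactant end of the path at B3LYP-D3(BJ)/def2-SVP in the gas phase. Beside it stands a barrier of 57.6 kcal/mol in electronic energy above the minimum at the reactant end of the path at ωB97M-V/def2-TZVP//B3LYP-D3(BJ)/def2-SVP in the gas phase. The blind forecast of 48.0 kcal/mol for the barrier in electronic energy above the minimum at the reactant end of the path at B3LYP-D3(BJ)/def2-SVP in the gas phase was 7.5 kcal/mol too low.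

Where does the transition state lie? The transition state lies at 51% of the stretch of the path in which the bonds change. The blind forecast that the transition state would be central holds: judged by how far the bond changes have come, the transition state is central. For the profile as a whole, the forecast that the path would run in one stage holds: the path runs in one stage.

Do the two breaking bonds change in concert or in sequence? At the transition state, C7-C5 and C2-C5 are about equally far along. C7-C5 is half changed at 45% of the stretch of the path in which the bonds change, and C2-C5 is half changed at 48% of that stretch. On the sequence, the blind forecast that C7-C5 would change before C2-C5 along the path stays open: the calculation does not settle it.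

Back at C5, with its bonds to C2 and C7, the structure has moved on: 50% into the stretch of the path in which the bonds change, the electronic energy at B3LYP-D3(BJ)/def2-SVP in the gas phase stands at 55.5 kcal/mol above the minimum at the reactant end of the path; C7-C5 is 2.13 Å long (bond order 0.41), C2-C5 is 2.05 Å long (0.46). At 50% of that stretch the path is not yet at its end: the energy there lies 24.7 kcal/mol above the minimum at the product end of the path. The calculation gives a reaction energy of 30.8 kcal/mol in electronic energy between the minima at the two ends of the path at B3LYP-D3(BJ)/def2-SVP in the gas phase. At this level and between these minima, the step is more uphill than the forecaster's guess of near thermoneutral. B3LYP-D3(BJ)/def2-SVP puts this step's reaction energy too high: on the same geometries ωB97M-V/def2-TZVP gives +26.0 kcal/mol.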